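Which bonds change in `O[CH:4]=[O:6].[H]/N=[C:9](/C)[NH2:1]>>[H]/N=[C:9](/C)[O:6][CH:4](O)[NH2:1]`, and how high is the barrier of that step?

Two bonds have to be made, N1-C4 and C9-O6, and one has to be broken, C9-N1, while C4-O6 drops to a single bond. A class means here the same pattern of bonds that form, break or change their order, between the same elements; its members are steps of two public data sets, computed anew.

Let us take the partners one at a time. One partner is formic acid. Its carbon, C4, carries one hydrogen, a hydroxyl group and the doubly bonded oxygen O6, which has no other neighbour. The other partner is acetamidine. Its amidine carbon, C9, carries a methyl group, an imino nitrogen with one hydrogen, joined by a double bond, and the amino nitrogen N1, joined by a single bond and bearing two hydrogens. All three structures are drawn without formal charges.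

Now the changes. N1-C4 joins the amino nitrogen of the amidine to the carbon of the acid. C9-O6 joins the oxygen of the acid to the amidine carbon. Both of these new bonds run between the partners, whereas C9-N1 lies within the amidine and C4-O6 lies within the acid. At the saddle point the reacting atoms form a ring of four atoms: N1, C4, O6 and C9. The hydroxyl group and the hydrogen stay on C4, the methyl and imino groups stay on C9, and N1 keeps its two hydrogens. No bond to hydrogen changes.

New in the product is O6 as a bridge between C9 and C4, with N1 now on C4. C4 bears four single bonds, to hydrogen, the hydroxyl group, O6 and N1, and C9 bears O6 in the place of N1.

On geometries from B3LYP-D3(BJ)/def2-SVP throughout: electronic energies in the gas phase, with barriers from the separated molecules. The barrier of this step: 53.4 kcal/mol at B3LYP/def2-SVP; 48.5 kcal/mol at B3LYP-D3(BJ)/def2-SVP; the move, -4.9 kcal/mol. For that change the class's median is -5.4 kcal/mol over 121 steps computed alike; eight of ten lie between -7.3 kcal/mol and -4.1 kcal/mol; this step lies inside that span. In eight of ten or more of these steps the class's median, added to the barrier at B3LYP/def2-SVP, gave the barrier at B3LYP-D3(BJ)/def2-SVP to within 1.9 kcal/mol: on a next step of the class computed alike allow for that much. For this step the sum is 48.0 kcal/mol and the barrier at B3LYP-D3(BJ)/def2-SVP 48.5 kcal/mol: 0.5 kcal/mol apart, within the allowance; without the median added the miss is 4.9 kcal/mol; this step is one of the 121 steps counted.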